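`C[C@@H:6]1[CH:1]=[C:5](C(F)(F)F)[CH2:7][C:9]1=[O:2]`

Notes to self on this step, so that I can rebuild it from the drawing alone.

Start with what sits where. The ketone is a five-membered ring. C9 carries the carbonyl oxygen O2 and has two ring neighbours. One is C6, a stereocentre that bears a methyl group and one hydrogen. The other is C7, a plain methylene. C6 is bonded to C1, C7 is bonded to C5, and C1 and C5 share the ring double bond. The trifluoromethyl group stands on C5, next to C7, while C1 carries only a hydrogen.

The step as drawn: `C[C@@H:6]1[CH:1]=[C:5](C(F)(F)F)[CH2:7][C:9]1=[O:2]>>C/[CH:6]=[CH:1]\[C:5](C(F)(F)F)=[CH2:7].[C-:9]#[O+:2]`.

The step drawn here, read from left to right, is a cheletropic loss of carbon monoxide from a cyclic ketone to a diene.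

Now the bookkeeping. C6-C9 and C7-C9 break, so two bonds are lost and none forms. C9 leaves with O2, and C9-O2 is drawn as a triple bond on the right. C6-C1 rises to a double bond, C5-C7 rises to a double bond, and C1-C5 drops to a single bond. In the diene C6 keeps its methyl group and C5 keeps its trifluoromethyl group, and C7 is a methylene end.

Next, what a forecaster expected from these structures alone. The forecaster reasoned that the barrier would be the price of breaking a strong pair of carbon-carbon bonds while C9 rehybridised. It expected both bonds to be lost in a single concerted passage with no intermediate. The fragments would simply drift apart once both bonds were gone, with no separate second stage.

The forecaster judged the two breaking bonds to be inequivalent. Developing allylic character at C6 should be stabilised by the alkyl group there as C6-C9 lengthened. The trifluoromethyl group on C5 would do little for a radical-like centre at C7 and would tend to stiffen that neighbourhood. C6-C9 should therefore stretch ahead of C7-C9.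

The forecaster reasoned that the lost ring bonds would be paid back by the new pi bonds and the very strong carbon-oxygen triple bond. The transition state should therefore sit midway along the path, with both bonds extended and the diene partly formed.

Now the path, starting from the ketone end. What follows is electronic energy at B3LYP-D3(BJ)/def2-SVP in the gas phase wherever nothing else is named, with each barrier counted from the minimum at the reactant end of the path. By bond order is meant the Wiberg bond order in the IAO basis, by charge the IAO charge.

The atom to watch is C9, with its two ring bonds, each followed by a length and a bond order. How high does the path climb, and what does C9 still hold on to at the top?

At 55% of the stretch of the path in which the bonds change the electronic energy at B3LYP-D3(BJ)/def2-SVP in the gas phase is 56.6 kcal/mol above the minimum at the reactant end of the path, with C6-C9 at 2.14 Å (bond order 0.38), C7-C9 at 2.16 Å (0.38).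

The climb comes out as a barrier in electronic energy above the minimum at the reactant end of the path at B3LYP-D3(BJ)/def2-SVP in the gas phase that comes to 56.6 kcal/mol. Beside it the calculation has a barrier in electronic energy above the minimum at the reactant end of the path at ωB97M-V/def2-TZVP//B3LYP-D3(BJ)/def2-SVP in the gas phase that comes to 59.4 kcal/mol. The blind forecast of 48.0 kcal/mol for the barrier in electronic energy above the minimum at the reactant end of the path at B3LYP-D3(BJ)/def2-SVP in the gas phase lies 8.6 kcal/mol under the calculated value.

Where along the stretch does that top lie? The transition state lies at 55% of the stretch of the path in which the bonds change. The blind forecast that the transition state would be central does not hold: judged by how far the bond changes have come, the transition state is late.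

Now the two bonds at C9: one after the other, or both at once? C6-C9 reaches half of its change at 48% of the stretch of the path in which the bonds change, and C7-C9 reaches half of its change at 48% of that stretch. C7-C9 and C6-C9 are about equally far along at the transition state. On the sequence, the blind forecast that C6-C9 would change before C7-C9 along the path does not hold: along the path C7-C9 and C6-C9 change together. The forecast that the path would run in one stage holds: along the path the bonds change in one stage.

Last stop: what still joins C9 to C6 and C7 at the close of the stretch, and where does the energy stand there?

At 100% of the stretch of the path in which the bonds change the electronic energy at B3LYP-D3(BJ)/def2-SVP in the gas phase is 40.4 kcal/mol above the minimum at the reactant end of the path, with C6-C9 at 2.63 Å (bond order 0.05), C7-C9 at 2.65 Å (0.05). At 100% of that stretch the path is not yet at its end: the energy there lies 11.9 kcal/mol above the minimum at the product end of the path. The calculation gives the whole step a reaction energy in electronic energy between the minima at the two ends of the path at B3LYP-D3(BJ)/def2-SVP in the gas phase that comes to 28.5 kcal/mol. At this level the step is uphill, so the lost ring bonds are paid back less fully than the forecaster expected.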